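Which bonds have to be made and broken in `C[C:8]#[N+:1][S-:9].CC[C:5](C=O)=[CH2:3]>>CC[C@:5]1(C=O)[S:9][N:1]=[C:8](C)[CH2:3]1`, named by their atom labels, and what barrier does this step have? As drawn, from left to right, this step is a 1,3-dipolar cycloaddition of a nitrile sulfide to an alkene.

The bonds to be made are C8-C3 and S9-C5. In the same step, C8-N1 drops to a double bond and C3-C5 drops to a single bond. These four are all the changes as drawn, and no two atoms bonded in a reactant come apart. The nitrile sulfide `C[C:8]#[N+:1][S-:9]` is a chain of three heavy atoms beyond its methyl group: C8 carries that methyl group and a triple bond to N1, N1 bears the formal positive charge, and S9, singly bonded to N1, bears the formal negative charge. The two ends of this chain, C8 and S9, are the atoms that receive new bonds. The alkene `[CH2:3]=[C:5](C=O)CC` has its double bond between C3 and C5. C3 is a methylene end with two hydrogens and no other substituent. C5 has no hydrogen and carries a formyl group and an ethyl group, and both of these stand outside the bond changes. The methylene end C3 pairs with C8, and the substituted carbon C5 pairs with S9.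

The product `CC[C@@:5]1(C=O)[CH2:3][C:8](C)=[N:1][S:9]1` is a neutral five-membered ring made of C5, S9, N1, C8 and C3. C8 now bears its methyl group, the ring methylene C3 and a double bond to N1, while C5 is a stereocentre bearing S9, C3, the formyl group and the ethyl group.

On geometries from B3LYP-D3(BJ)/def2-SVP throughout: electronic energies in the gas phase, with barriers from the separated molecules. This step's barrier reads 10.6 kcal/mol at B3LYP/def2-SVP and 2.2 kcal/mol at B3LYP-D3(BJ)/def2-SVP, a move by -8.4 kcal/mol. The 453 steps of its class computed alike show -9.6 kcal/mol in the median for that change, eight of ten between -11.5 kcal/mol and -7.5 kcal/mol: this step lies inside that span. Add the class's median to a barrier at B3LYP/def2-SVP: in eight of ten or more of these steps the sum lay within 2.1 kcal/mol of the barrier at B3LYP-D3(BJ)/def2-SVP; on a next step of the class allow for as much. For this step the sum is 1.0 kcal/mol and the barrier at B3LYP-D3(BJ)/def2-SVP 2.2 kcal/mol: 1.2 kcal/mol apart, within the allowance.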